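On seeing `n1[c:8](c(-c2n[nH]nn2)cnc1-c1cc(N)ccc1OCCC)[O-:3].C=C[CH2:9][Br:4]>>c1(N)ccc(c(c1)-c1ncc(-c2n[nH]nn2)[c:8]([O:3][CH2:9]C=C)n1)OCCC.[Br-:4]`, the forecaster thought of an attack at C9 from the side opposite Br4. In kind, the step is a displacement of halide from an alkyl halide by an aryloxide. I read the drawing with care. O3 carries the negative charge and sits on C8, in a six-membered ring with two nitrogens. That ring also bears a tetrazole ring and an aryl group. C9 is the methylene carbon of the allyl bromide, next to the double bond. So O3-C9 forms and C9-Br4 breaks. I commit to that and go on.

The forecaster reasoned that the charge of O3 would spread into the ring. It thought the tetrazole ring would draw that charge further off. That should make O3 a weak nucleophile and raise the barrier. The forecaster argued that the neighbouring double bond would help at C9 and lower the barrier. Bromide was expected to be a good leaving group. The forecaster judged that the barrier would be higher than for a simple phenoxide. It expected C9-Br4 to be stretched at the saddle point. It expected O3-C9 to stand above its final length there.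

I turn to the calculation. Behind the energies and geometries stands a neural network potential, OrbMol v2. Counting starts at the partners' complex, with gas-phase electronic energy, unless said otherwise.

My first question is how high the step climbs. The step has a 13.5 kcal/mol barrier. The blind guess of 14.0 kcal/mol for the barrier lies 0.5 kcal/mol over the calculated value. One initial conformer underlies the barrier.

Next I ask how the bonds look at the transition state. GFN2-xTB yielded charges and Wiberg bond orders. I find an O3-C9 bond order of 0.26 at the saddle point and a C9-Br4 bond order of 0.49. Beside them stands a C8-O3 bond order of 1.45.

Now the charge. The substrate has given up charge at the transition state, and the allyl bromide has taken up charge at the saddle point.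

Lengths come next, and I take them one bond at a time. For the breaking bond I read C9-Br4 measuring 1.99 Å in the path's first minimum, then C9-Br4 measuring 2.46 Å at the saddle. The guess of 2.36 Å for C9-Br4 is 0.10 Å shorter than the calculated value.

Now the forming bond. I read O3-C9 measuring 1.45 Å at the path's product end, then O3-C9 measuring 2.10 Å at the saddle point. The guess of 1.97 Å for O3-C9 is 0.13 Å shorter than the calculated value. The potential aims to copy ωB97M-V in def2-TZVPD.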